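How much does the barrier of this step depend on the kind of calculation, and what do I allow for on a next step of its class?

Start from the drawing, `FC(F)(F)c1ccc([N:3]=[N+:5]=[N-:7])cc1.CO[CH:1]=[CH2:4]>>CO[C@H:1]1[N:7]=[N:5][N:3](c2ccc(C(F)(F)F)cc2)[CH2:4]1`, where a benzene ring sits on N3 and a methoxy group sits on C1. As drawn, from left to right, this step is a 1,3-dipolar cycloaddition of an azide to an alkene.

Take the azide. Its three nitrogens form a chain, N3, N5, N7, with the formal positive charge on the middle atom N5 and the formal negative charge on the end atom N7. N3, the other end of the chain, carries the benzene ring, and that ring carries a trifluoromethyl group at the position para to the azide. N7 carries no substituent.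

The other partner is methyl vinyl ether, with its carbon-carbon double bond between C1 and C4. C1 bears the methoxy oxygen and one hydrogen, and C4 is a methylene end with two hydrogens. The methyl group stands on that oxygen.

Two new bonds are needed, and the labels say which ends pair up. N3-C4 forms between the substituted end of the azide and the methylene end of the alkene. N7-C1 forms between the bare end of the azide and the carbon with the methoxy group. The double bond C4-C1 drops to a single bond, and the double bond N3-N5 drops to a single bond as well. The formal charges on N5 and N7 are gone.

New in the product is a five-membered ring of N3, N5, N7, C1 and C4, with a double bond between N5 and N7. C1 now bears the methoxy group, one hydrogen, N7 and C4, and is a stereocentre.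

Both barriers are electronic energies in the gas phase, counted from the separated molecules, on geometries from B3LYP-D3(BJ)/def2-SVP. This step's barrier reads 26.0 kcal/mol at M06-2X/def2-TZVP and 23.6 kcal/mol at ωB97M-V/def2-TZVP, a move by -2.4 kcal/mol. For that change the class's median is -2.4 kcal/mol over 443 steps computed alike; eight of ten lie between -2.7 kcal/mol and -1.9 kcal/mol; this step lies inside that span. The barrier at M06-2X/def2-TZVP with the class's median added came within 0.5 kcal/mol of the barrier at ωB97M-V/def2-TZVP in eight of ten or more of these steps: allow for as much on a next step of the class. Held against this step: the sum, 23.6 kcal/mol, lies 0.0 kcal/mol from the barrier at ωB97M-V/def2-TZVP, 23.6 kcal/mol: inside the allowance.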